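`C[C@@H:1]1[CH:8]=[C:7](C(F)(F)F)[CH2:2][N:5]=[N:6]1`

A methyl group on C1 and a trifluoromethyl group on C7 are what catch my eye in this drawing: `C[C@@H:1]1[CH:8]=[C:7](C(F)(F)F)[CH2:2][N:5]=[N:6]1>>C/[CH:1]=[CH:8]/[C:7](C(F)(F)F)=[CH2:2].[N:5]#[N:6]`. As drawn, from left to right, this step is a retro-Diels-Alder loss of dinitrogen from a 3,6-dihydropyridazine to a diene.

Reading it as a synthetic chemist, I walk round the ring and take stock of each atom. The starting material `C[C@@H:1]1[CH:8]=[C:7](C(F)(F)F)[CH2:2][N:5]=[N:6]1` is a six-membered ring with two neighbouring nitrogens joined by a double bond and one carbon-carbon double bond across the ring from them. From N6 the ring runs to C1, then C8, C7 and C2, then N5, and back to N6. C1 is the stereocentre of the ring, and it carries the methyl group and one hydrogen. Next door, C8 carries one hydrogen and no other group. C7 carries the trifluoromethyl group and no hydrogen. C2 is a plain methylene with two hydrogens, and it sits right beside C7. N5 and N6 carry nothing beyond their ring bonds. So the two carbons that hold the nitrogens are dressed differently: C1 has the methyl group directly on it, while C2 has nothing on it and has the trifluoromethyl group one atom away.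

Now the bookkeeping. Two bonds break in this step: C1-N6 breaks and C2-N5 breaks. Nothing in the step joins two atoms that were apart; everything else is a change of bond order between atoms already bonded. C1-C8 rises to a double bond. C7-C2 rises to a double bond. C8-C7 drops to a single bond. N5-N6 rises to a triple bond. The two nitrogens leave as dinitrogen, `N#N`, and the carbon chain stays in one piece as the diene `[CH2:2]=[C:7](/[CH:8]=[CH:1]/C)C(F)(F)F`. In that diene the methyl group still sits on C1, which now carries one hydrogen and a double bond to C8, and the stereocentre of the ring is gone. The alkene at C1 is drawn trans. The trifluoromethyl group still sits on C7, an inner carbon of the diene, and C2 is now its methylene end.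

Energies are electronic, at B3LYP-D3(BJ)/def2-SVP in the gas phase, counted from the minimum at the reactant end of the path; how far a bond has come means the share made of its change in Wiberg bond order between the path's two ends. 8.7 kcal/mol up to the saddle point, -31.5 kcal/mol from end to end of the path. The saddle point in numbers: C1-N6 1.89 Å (bond order 0.54) and C2-N5 1.77 Å (bond order 0.63). On the mean the two breaking bonds have come 38% of their way at the saddle point; the 274 steps of its class computed alike show a median of 38%, eight of ten between 35% and 41%: this step lies inside that span. These steps split at their median reaction energy, -31.5 kcal/mol: the more downhill half has its saddle points at a median of 38%, the other half at 39%: within a point of each other: in this class the two halves do not part; this step is of the more downhill half. Three classes computed alike, in the order of their median reaction energies, each with that median and with the median of how far the bonds have come at its saddle points: this step's class, 274 steps: -31.5 kcal/mol, 38%; a transfer of two hydrogens from an amine borane to a carbonyl group, 97 steps: -15.3 kcal/mol, 38%; a loss of carbon monoxide from a pyrrole-2,3-dione to an imidoylketene, 49 steps: +39.7 kcal/mol, 75%. Eight of ten or more of the steps of this step's class keep within 3 points of its median; allow for as much on a next step of the class. At the more reliable ωB97M-V/def2-TZVP the median reaction energy for the loss of carbon monoxide from a pyrrole-2,3-dione to an imidoylketene would be about +31 kcal/mol in place of +39.7 kcal/mol.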